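Look at the groups around the reacting atoms in the step as drawn: `C1(CC2C(=O)C(=C(O)[C@](C)(C=2O)O)/[C:2]([O:1][CH2:4][CH:3]=[CH2:6])=[CH:7]\CC)C(=O)C(=C(C(C)(C)C=1O)O)C(=O)C>>[CH2:4]=[CH:3][CH2:6][C@@H:7]([C:2](=[O:1])C1C(=O)C(=C(O)[C@@](C=1O)(O)C)CC1=C(C(C)(C)C(=C(C1=O)C(C)=O)O)O)CC`. You can see that C2 is double-bonded to C7 and also carries O1. C7 bears an ethyl group and one hydrogen. C2 bears a ring with hydroxyl groups and a ketone. O1 links C2 to the allyl unit, with C4 as its methylene end, C3 in the middle and C6 as its other end.

What has to change? C6-C7 forms and C4-O1 breaks. In the drawn product, C2-C7 becomes single and O1-C2 becomes a double bond. C3-C4 turns into a double bond and C6-C3 drops to a single bond. In kind, the step is a Claisen rearrangement of an allyl enol ether.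

What should these groups do to the barrier? The forecaster reasoned that the ring on C2 would act as an acceptor. That acceptor should stabilise enolate-like character on the O1-C2-C7 fragment and should weaken C4-O1. The ethyl group on C7 should add a donor effect toward the allyl terminus, and it should also add a small cost at the forming bond. The forecaster concluded that the barrier would come out a little below that of the unsubstituted parent.

And the geometry? The forecaster pictured a transition state with cleavage running in front of formation. It reasoned that the acceptor would make this transition state slightly more dissociative than the parent's. It expected C4-O1 and C6-C7 to be slightly longer than in the parent.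

Now turn to the transition state itself. The optimised structure has 2.26 Å for C6-C7 and 1.90 Å for C4-O1 in the transition state. For scale, take a C4-O1 distance of 1.45 Å in the path's first minimum and a C6-C7 distance of 1.54 Å at the end of the path. On the forming bond, the blind forecast of 2.38 Å for C6-C7 in the transition structure lay 0.12 Å too long. The forecast of 2.02 Å for C4-O1 proved 0.12 Å too long.

How far have the bonds changed in this structure? The bond orders are Wiberg's, computed with GFN2-xTB. The two drawn bonds give C6-C7 with a bond order of 0.31 at the saddle and C4-O1 with a bond order of 0.46. Next comes the enol ether fragment, where you see C2-C7 with a bond order of 1.43 and O1-C2 with a bond order of 1.27. The allyl fragment shows C3-C4 with a bond order of 1.36 and C6-C3 with a bond order of 1.56.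

What is the barrier, then? The energies and coordinates rest on OrbMol v2 (a neural network potential). Barriers start from the minimum at the start of the path, in gas-phase electronic energy, unless noted. The step faces a 29.6 kcal/mol barrier. The blind forecast of 25.5 kcal/mol for the barrier turned out 4.1 kcal/mol too low. The path began from one initial conformer.

And where does the product lie? The computation returns a -27.7 kcal/mol reaction energy, between the path's two minima. The potential was trained to match ωB97M-V/def2-TZVPD. A correction fitted to DFT on steps of this kind lowered the energy of the saddle point by three tenths of a kcal/mol.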